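In `CCCc1cccc[c:4]1[O:2][C:1](C)=[S:5]>>CCCc1cccc[c:4]1[S:5][C:1](C)=[O:2]`, C4-S5 has to be made and C4-O2 has to be broken. The step drawn here, read from left to right, is a 1,3 shift of an aryl group from oxygen to sulfur in O-aryl thiono compounds. The starting molecule is built on a benzene ring with two substituents on neighbouring ring carbons. C4 is the ring carbon that carries O2. The ring carbon on one side of C4 carries a straight propyl chain, and the ring carbon on its other side carries only a hydrogen. O2 is a bridging oxygen, joined by single bonds to C4 and to C1. C1 has three neighbours: O2, S5 and a methyl group. S5 is joined by a double bond to C1 and to nothing else, and it stands at the free end of the open chain of C4, O2, C1 and S5. In the product, C4 bears S5, and this sulfur now bridges the ring and C1. O2-C1 rises to a double bond and C1-S5 drops to a single bond, with O2 now a carbonyl oxygen bonded to C1 alone. Gas phase, electronic energies, barriers from the reactant at its lowest located minimum; the geometries come from B3LYP-D3(BJ)/def2-SVP. 47.4 kcal/mol at M06-2X/def2-TZVP, 44.4 kcal/mol at ωB97M-V/def2-TZVP: this step's barrier moves by -3.0 kcal/mol between the two. In its class 253 steps are computed alike, median move -2.6 kcal/mol; eight of ten moves range from -2.8 kcal/mol to -2.4 kcal/mol: this step lies under the lower end of that span. Take what M06-2X/def2-TZVP gives for the barrier of a next step computed alike, add the class's median, and the result estimates the ωB97M-V/def2-TZVP barrier within an allowance of 0.2 kcal/mol: among the steps counted the allowance covered eight of ten or more. With no median added, this step's two barriers, 47.4 kcal/mol and 44.4 kcal/mol, are 3.0 kcal/mol apart; once the median is added the distance is 0.4 kcal/mol (the sum: 44.8 kcal/mol): outside the allowance. This step is one of the 253 steps counted.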